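The methyl member: `CC1(C)C[C@H:4]2[C:2](=O)[O:6][C@@H:9]1[CH:8]=[CH:3]2>>O=[C:2]=[O:6].CC1(C)C[CH:4]=[CH:3][CH:8]=[CH:9]1`

The chloro member: `C[C@]1(Cl)C[C@@H:4]2[C:2](=O)[O:6][C@H:9]1[CH:8]=[CH:3]2>>O=[C:2]=[O:6].C[C@]1(Cl)C[CH:4]=[CH:3][CH:8]=[CH:9]1`

Taken from left to right as drawn, each of the two reactions is a retro-Diels-Alder loss of carbon dioxide from the bicyclic adduct of a 2-pyrone and an alkene.

One swap separates the two: on the ring carbon bonded to C9, the methyl member carries two methyl groups, and the chloro member carries one methyl group and one chlorine atom. In both members the left-hand side is a single bicyclic molecule. Its bridgehead carbons are C4 and C9. One bridge between them is the lactone unit of C2 and O6, another is the C3-C8 double bond, and the third is a methylene plus the substituted carbon. The right-hand side is two separate molecules: carbon dioxide and a six-membered carbon ring.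

The bond changes are shared by both members. C4-C2 breaks and C9-O6 breaks. C4-C3 rises to a double bond, C8-C9 rises to a double bond, and O6-C2 rises to a double bond in carbon dioxide. C3-C8 drops to a single bond.

The changed group stands next to a reacting atom: on the left-hand side its carbon is bonded directly to C9 and joined to C4 through the methylene. On the right-hand side that carbon is bonded to C9 as one end of the C8-C9 double bond, and the methylene joins it to C4.

Structures are not part of the comparison: reactants and products are the gas-phase ones in both media; only the medium changes; the reaction energies stay electronic and at B3LYP-D3(BJ)/def2-SVP; a reaction energy is, for both members, the difference between the separate, relaxed molecules of the two sides, left-hand side subtracted from right-hand side; a difference of 1.0 kcal/mol or less is too close to call; above that, the lower reaction energy is the more negative or less positive one.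

In the gas phase the methyl member shows a reaction energy of -3.0 kcal/mol, the chloro member one of -5.5 kcal/mol: the chloro member is lower in reaction energy by 2.5 kcal/mol.

In a conductor-like polarizable continuum model of toluene, -1.1 kcal/mol is computed as the reaction energy of the methyl member, -4.5 kcal/mol as that of the chloro member; the difference comes to 3.4 kcal/mol, and the lower value belongs to the chloro member.

The difference, the chloro member's reaction energy less the methyl member's, is itself a reaction energy: that of a formal exchange, the chloro member's reaction run forwards and the methyl member's run backwards.

Putting the conductor-like model of toluene in place of the gas phase shifts the methyl member's reaction energy by +1.9 kcal/mol and the chloro member's by +1.0 kcal/mol: the difference goes from -2.5 kcal/mol to -3.4 kcal/mol, a change of 0.9 kcal/mol.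

Within the class (107 counted pairs from 109 reactions), the median shift of a reaction energy is 1.9 kcal/mol in size, the median change of a difference 0.3 kcal/mol; eight in ten differences change by 0.5 kcal/mol or less; of 50 pairs with a lower member in the gas phase, that member is still the lower in the conductor-like model of toluene in 45, the other one in none, and the call is too close in 5; this pair is one of the pairs counted for the class.

Given a further pair from this class, no correction is applied: the difference in the gas phase is taken over in the conductor-like model of toluene, and eight times out of ten that misses by 0.5 kcal/mol or less; of the 50 ranked pairs the ranking survives in 45; a difference changes by 0.3 kcal/mol in the median, a reaction energy on its own shifts by 1.9 kcal/mol: at least twice as much; the accuracy of the continuum model is not what these counts test.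

This pair's own difference changes by 0.9 kcal/mol between the two settings, outside the rule's 0.5 kcal/mol; in the gas phase as in the conductor-like model of toluene, the lower reaction energy belongs to the chloro member.

How often such an estimate holds was counted on some computed cases of the class; for further cases it may hold less often.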